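Two bonds have to be made in `CCC(=O)[C:8]#[N+:9][S-:7].FC(F)(F)[C:5]#[N:6]>>CCC(=O)[c:8]1[n:9][s:7][c:5](C(F)(F)F)[n:6]1`: C8-N6 and S7-C5. Nothing is drawn as breaking outright, but look at C8-N9 and N6-C5: each is drawn as a triple bond on the left, and on the right each stands inside the ring that runs C8, N9, S7, C5, N6. As drawn, from left to right, this step is a 1,3-dipolar cycloaddition of a nitrile sulfide to a cyano group. Partner A is `CCC(=O)[C:8]#[N+:9][S-:7]`, which bears S7, C8 and N9, and partner B is `[N:6]#[C:5]C(F)(F)F`, which bears C5 and N6.

Now read the structures. In partner A, the chain S7, N9, C8 carries a formal negative charge on S7 and a formal positive charge on N9. S7 is a terminal atom, and C8 carries a carbonyl group with an ethyl chain. In partner B, C5 carries the trifluoromethyl group, and N6 is the bare end of the cyano group. Each end of the chain has to find one end of the cyano group. What should you ask? Does an intermediate stand between the two sides? How far have the new bonds come at the saddle point? Which partner gives electrons, and what does each one pay to change shape?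

Take the intermediate. The path has a single stage.

So go to the one saddle point. The optimised structure has lengths of 2.19 Å for C8-N6 and 2.52 Å for S7-C5 at the transition state. Set those beside the finished ring, with a C8-N6 distance of 1.37 Å at the product end of the path and an S7-C5 distance of 1.74 Å. How far has each bond come? Here the bond orders are of Wiberg's kind, in the IAO basis and the charges are IAO charges, at B3LYP-D3(BJ)/def2-SVP. The bond order of C8-N6 at the transition state, 0.24, and that of S7-C5, 0.28, are about the same. C8-N6 has covered 19% of the way to its product bond order at the transition state, and S7-C5 has covered 23% of the way to its product bond order. Where does that place the saddle point between the two ends? The two forming bonds have made 21% of their change in bond order on average, and this is an early transition state.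

Which way do the electrons go? In the calculation, partner A has given up 0.16 e of charge at the transition state, and partner B has taken up 0.16 e of charge at the transition state. Look at the atom that carries the formal negative charge: S7 starts with -0.04 e on S7 at the reactant end of the path and then has 0.10 e on S7 at the transition state. And which pairing of frontier orbitals has the narrower gap? The gap from the HOMO of partner A to the LUMO of partner B at B3LYP-D3(BJ)/def2-SVP, 5.6 eV, is smaller than the gap from the HOMO of partner B to the LUMO of partner A at B3LYP-D3(BJ)/def2-SVP, 8.0 eV.

Now you need energies. Here the level is PBE0-D3(BJ)/def2-TZVP//B3LYP-D3(BJ)/def2-SVP in the gas phase, the energies are given in electronic energy and a barrier is counted from the separated molecules, unless something else is named. What does it cost to bend each partner into shape? The electronic distortion energy of partner B at B3LYP-D3(BJ)/def2-SVP in the gas phase, 6.6 kcal/mol, is smaller than that of partner A, 13.8 kcal/mol. Once bent, the two partners meet with an electronic interaction energy of -20.0 kcal/mol between the two distorted partners at the transition state at B3LYP-D3(BJ)/def2-SVP in the gas phase.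

How high is the step? The climb comes out as a 1.5 kcal/mol barrier at PBE0-D3(BJ)/def2-TZVP//B3LYP-D3(BJ)/def2-SVP in the gas phase, in electronic energy, above the separated molecules. The calculation also has a 6.2 kcal/mol barrier at PBE0-D3(BJ)/def2-TZVP//B3LYP-D3(BJ)/def2-SVP in the gas phase, in electronic energy, above the complex of the two partners. And where does the step end? It ends at the ring, with a reaction energy of -68.1 kcal/mol at PBE0-D3(BJ)/def2-TZVP//B3LYP-D3(BJ)/def2-SVP in the gas phase, in electronic energy, between the separate, relaxed molecules of the two sides.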